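`O=[c:8]1[o:7][n:5][c:6](-[c:4]2ccc(Oc3ccccc3)cc2)[o:3]1>>O=[C:8]=[O:7].c1ccc(Oc2cc[c:4]([N:5]=[C:6]=[O:3])cc2)cc1`

`O=[N+]([O-])c1ccc(-c2cc[c:4](-[c:6]3[n:5][o:7][c:8](=O)[o:3]3)cc2)cc1>>O=[C:8]=[O:7].O=[N+]([O-])c1ccc(-c2cc[c:4]([N:5]=[C:6]=[O:3])cc2)cc1`

The two reactions drawn here belong to one class: read from left to right, each is a loss of carbon dioxide from a dioxazolone to an isocyanate (the Lossen type).

The phenoxy member and the 4-nitrophenyl member start from the same five-membered ring, a dioxazolone, and that ring carries a benzene ring. In both, the ring runs from C8, which holds a carbonyl oxygen, through O7, N5 and C6 to O3, and O3 is bonded back to C8. C6 also holds the benzene ring through its carbon C4.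

The bond changes are the same in the two members. The C4-N5 bond forms and the C4-C6 bond breaks, which puts the benzene ring on nitrogen. The N5-O7 bond breaks and the C8-O3 bond breaks, which takes the dioxazolone ring apart. C6-O3 rises to a double bond, and O7-C8 rises to a double bond. The products are carbon dioxide, built from C8, O7 and the carbonyl oxygen, and an isocyanate, in which N5 is bonded to C4 and the chain runs on through C6 to O3.

The one difference lies on the benzene ring, at the carbon para to C4. The phenoxy member has a phenoxy group there, an oxygen bridging to a plain phenyl ring. The 4-nitrophenyl member has a 4-nitrophenyl group there, a second benzene ring bonded directly, with a nitro group at its own para position. Either group stands three ring bonds from C4, so it is neither on an atom that gains or loses a bond nor next to one, and it ends up unchanged on the isocyanate.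

Both media use one set of geometries, optimised in the gas phase; the barriers are given in electronic energy, all of them at B3LYP-D3(BJ)/def2-SVP; no lower barrier is named where the two lie within 1.0 kcal/mol; either member's barrier starts from the reactant at its lowest located minimum. In the gas phase one finds a barrier of 41.5 kcal/mol for the phenoxy member and of 42.3 kcal/mol for the 4-nitrophenyl member: the two lie 0.8 kcal/mol apart, too close to call. In a conductor-like polarizable continuum model of toluene the calculation gives 40.7 kcal/mol for the phenoxy member and 42.0 kcal/mol for the 4-nitrophenyl member; between the two lies a gap of 1.3 kcal/mol, the phenoxy member being the lower. The barriers move by -0.8 kcal/mol for the phenoxy member and by -0.3 kcal/mol for the 4-nitrophenyl member between the gas phase and the conductor-like model of toluene; the gap between the two, counted as the 4-nitrophenyl member's barrier less the phenoxy member's, changes from +0.8 kcal/mol to +1.3 kcal/mol, by 0.5 kcal/mol. With 269 pairs of 190 reactions of this class counted, a barrier's move has a median size of 0.4 kcal/mol, a gap's move one of 0.2 kcal/mol, and eight of ten gaps move by no more than 0.5 kcal/mol; 63 of the pairs have a gap that is called in the gas phase: in the conductor-like model of toluene the order is kept in 54 of these, turned round in none and too close to call in 9; this pair is among those counted. For a further pair of this class, the gap in the gas phase stands for the gap in the conductor-like model of toluene, give or take 0.5 kcal/mol in eight cases of ten; against a gap's 0.2 kcal/mol, a barrier's own median move is 0.4 kcal/mol: twice as much or more; these numbers leave aside how near the continuum model comes to the truth. For this pair the gap's move is 0.5 kcal/mol: within the 0.5 kcal/mol that covers eight cases of ten; too close to call in the gas phase, the pair's order is called in the conductor-like model of toluene: the phenoxy member has the lower barrier.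

How often such an estimate holds was counted on some computed cases of the class; for further cases it may hold less often.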